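`C[CH:3]=[C:9]=O.FC(F)(F)[CH:1]=[O:7]`

The one position that varies is the group on C1, the aldehyde carbon, and five groups go there: trifluoromethyl, ethyl, isopropyl, methoxymethyl and tert-butyl. The partner stays the same throughout: `C[CH:3]=[C:9]=O`, with C3 carrying a methyl group, C3 double-bonded to C9, and C9 double-bonded to an oxygen of its own. The five aldehydes are `[O:7]=[CH:1]C(F)(F)F`, `CC[CH:1]=[O:7]`, `CC(C)[CH:1]=[O:7]`, `COC[CH:1]=[O:7]` and `CC(C)(C)[CH:1]=[O:7]`, each with O7 double-bonded to C1.

Writing one member out in full keeps my labels straight: `C[CH:3]=[C:9]=O.FC(F)(F)[CH:1]=[O:7]>>C[C@@H:3]1[C:9](=O)[O:7][C@H:1]1C(F)(F)F`. Two bonds form in every member, C3-C1 and C9-O7. C3-C9 drops to a single bond, and C1-O7 drops to a single bond. The drawn product `C[C@@H:3]1[C:9](=O)[O:7][C@H:1]1C(F)(F)F` carries a four-membered ring. Its ring atoms are C3, C9, O7 and C1, and C9 keeps its other oxygen as a double bond outside the ring.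

What differs sits directly on C1, and the atoms C3 and C9 carry the same things in all five members. I sort the groups by the carbon attached to C1. Ethyl, isopropyl and tert-butyl are the three plain alkyl groups, and that carbon carries one, two and three methyl groups in turn. Methoxymethyl has a methylene on C1, with an oxygen on that methylene. Trifluoromethyl has a carbon on C1 with three fluorines on it.

Open questions for these notes: how high is the barrier for each group, and which other quantity moves from member to member along with it? Is it a distance at the transition state, the progress of the bonds, or the reaction energy?

Energies need a convention: barriers are counted from the separated molecules; unless something else is named they are given in electronic energy, in the gas phase, at ωB97M-V/def2-TZVP//B3LYP-D3(BJ)/def2-SVP. The lowest barrier in electronic energy above the separated molecules at ωB97M-V/def2-TZVP//B3LYP-D3(BJ)/def2-SVP in the gas phase in the series is 17.9 kcal/mol, for the trifluoromethyl member. Among the remaining members, the barrier in electronic energy above the separated molecules at ωB97M-V/def2-TZVP//B3LYP-D3(BJ)/def2-SVP in the gas phase for the methoxymethyl member, 21.9 kcal/mol, and that for the tert-butyl member, 22.3 kcal/mol, are about the same. Likewise, the barrier in electronic energy above the separated molecules at ωB97M-V/def2-TZVP//B3LYP-D3(BJ)/def2-SVP in the gas phase for the ethyl member, 23.1 kcal/mol, and that for the isopropyl member, 22.5 kcal/mol, are about the same. Across all five the calculation has a range of 5.2 kcal/mol between the lowest and the highest value of the barrier in electronic energy above the separated molecules at ωB97M-V/def2-TZVP//B3LYP-D3(BJ)/def2-SVP in the gas phase in the series.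

Now one quantity at a time, and C3-C1 is the distance to ask about. In rising order of the length of C3-C1 at the transition state: the trifluoromethyl member, 2.03 Å; the methoxymethyl member, 2.39 Å, and the isopropyl member, 2.40 Å, and the ethyl member, 2.41 Å, and the tert-butyl member, 2.41 Å, about the same.

What about C9-O7 in the same five structures? For this bond the optimised structures have C9-O7 measuring 2.10 Å at the transition state of the trifluoromethyl member, C9-O7 measuring 1.73 Å at the transition state of the methoxymethyl member and C9-O7 measuring 1.71 Å at the transition state of the ethyl member. The two branched groups round out the list with C9-O7 measuring 1.71 Å at the transition state of the isopropyl member and C9-O7 measuring 1.69 Å at the transition state of the tert-butyl member.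

Distances are one view of the transition state; bond orders give a second, and the bond orders are of Wiberg's kind, in the IAO basis, at B3LYP-D3(BJ)/def2-SVP. How far have the two forming bonds come, member by member? On average the two forming bonds stand at 33% of their change in bond order at the transition state of the trifluoromethyl member, and on average the two forming bonds stand at 38% of their change in bond order at the transition state of the methoxymethyl member. On average the two forming bonds stand at 39% of their change in bond order at the transition state of the ethyl member, and on average the two forming bonds stand at 39% of their change in bond order at the transition state of the isopropyl member. That leaves one group: on average the two forming bonds stand at 40% of their change in bond order at the transition state of the tert-butyl member. Worth a note for later: the transition state of the tert-butyl member is central.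

How evenly do the bonds change? The calculation puts a synchronicity of 0.71 at the transition state of the trifluoromethyl member, a synchronicity of 0.77 at the transition state of the ethyl member and a synchronicity of 0.77 at the transition state of the isopropyl member. The other two structures come with a synchronicity of 0.80 at the transition state of the methoxymethyl member and a synchronicity of 0.76 at the transition state of the tert-butyl member.

One quantity remains, the reaction energy. With three fluorines on the carbon attached to C1, the step has a reaction energy for the trifluoromethyl member of -41.1 kcal/mol in electronic energy between the separate, relaxed molecules of the two sides at ωB97M-V/def2-TZVP//B3LYP-D3(BJ)/def2-SVP in the gas phase. Ethyl on C1 gives a reaction energy for the ethyl member of -34.4 kcal/mol in electronic energy between the separate, relaxed molecules of the two sides at ωB97M-V/def2-TZVP//B3LYP-D3(BJ)/def2-SVP in the gas phase. With isopropyl there, the step has a reaction energy for the isopropyl member of -35.5 kcal/mol in electronic energy between the separate, relaxed molecules of the two sides at ωB97M-V/def2-TZVP//B3LYP-D3(BJ)/def2-SVP in the gas phase. Methoxymethyl on C1 comes with a reaction energy for the methoxymethyl member of -37.0 kcal/mol in electronic energy between the separate, relaxed molecules of the two sides at ωB97M-V/def2-TZVP//B3LYP-D3(BJ)/def2-SVP in the gas phase. For tert-butyl I note a reaction energy for the tert-butyl member of -35.0 kcal/mol in electronic energy between the separate, relaxed molecules of the two sides at ωB97M-V/def2-TZVP//B3LYP-D3(BJ)/def2-SVP in the gas phase.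

Does the reaction energy go along with the barrier here?

Among the five members, in every pair that differs in both, the lower barrier in electronic energy above the separated molecules at ωB97M-V/def2-TZVP//B3LYP-D3(BJ)/def2-SVP in the gas phase goes with the lower reaction energy between the separate, relaxed molecules of the two sides.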